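Take the step `C[CH:8](C)O.[CH-:5]=[N+:3]=[CH2:4]>>C[C:8](C)(O)[CH2:5][N:3]=[CH2:4]`: what does its barrier come to in two kinds of calculation, where does it stand in its class, and what do I allow for on a next step of that class?

C5-H8 and C8-C5 have to be made, and C8-H8 has to be broken, while C5-N3 drops to a single bond. What is called its class here: steps of two public data sets, computed anew, whose bonds form, break and change in order between the same elements and in the same pattern as this one's.

Let us take the partners one at a time. The first molecule is `C[CH:8](C)O`, isopropyl alcohol. Its central carbon, C8, carries two methyl groups, a hydroxyl group and the hydrogen H8. The hydroxyl group stays as drawn on both sides of the reaction.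

The second molecule is `[CH-:5]=[N+:3]=[CH2:4]`, a chain of three heavy atoms with N3 in the middle and C5 and C4 at the ends. As drawn, N3 has a double bond to each of these carbons and bears a formal positive charge. C5 carries one hydrogen and the formal negative charge, and C4 is a methylene end with two hydrogens. The two formal charges cancel, and the molecule is neutral overall.

Both new bonds end on C5: this one atom takes up C8 and H8, the two atoms that are bonded to each other in the alcohol. As drawn, then, C5 inserts into C8-H8 in a single step. At the saddle point C5, C8 and H8 form a ring of three atoms, and C5-N3 lies outside that ring.

In the product, `[CH2:4]=[N:3][CH2:5][C:8](C)(C)O`, C5 is a methylene group linking C8 to N3, C8 bears no hydrogen, and the formal charges are gone.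

Geometries from B3LYP-D3(BJ)/def2-SVP; on them electronic energies in the gas phase, barriers from the separated molecules. At B3LYP/def2-SVP this step's barrier is 26.2 kcal/mol, at B3LYP-D3(BJ)/def2-SVP 20.5 kcal/mol: a move by -5.7 kcal/mol. Its class, 48 steps computed alike, has a median of -4.5 kcal/mol for that change, with eight of ten from -6.2 kcal/mol to -3.6 kcal/mol: this step lies inside that span. Add the class's median to a barrier at B3LYP/def2-SVP: in eight of ten or more of these steps the sum lay within 1.7 kcal/mol of the barrier at B3LYP-D3(BJ)/def2-SVP; on a next step of the class allow for as much. This step's own sum, 21.7 kcal/mol, misses its barrier at B3LYP-D3(BJ)/def2-SVP by 1.2 kcal/mol: within the allowance; without the median added the miss is 5.7 kcal/mol; this step is one of the 48 steps counted.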